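`COC(=O)[C:8](C#N)=[N+:3]=[N-:6].O=C[CH:7]=[CH2:1]`

Let us start with the bonds. C8-C7 forms and N6-C1 forms, and these are the two new bonds of the step. You can read the rest off the drawings of `COC(=O)[C:8](C#N)=[N+:3]=[N-:6]` and `O=C[CH:7]=[CH2:1]`. C8 carries the ester group and the cyano group and is joined to N3, which is joined to the terminal N6. C7 carries the aldehyde group and is joined to the methylene end C1. C8-N3 drops to a single bond. C7-C1 drops to a single bond. The reacting atoms form a ring of five atoms at the transition state, and the product is `COC(=O)[C@:8]1(C#N)[N:3]=[N:6][CH2:1][C@@H:7]1C=O`.

Now you want the height of the saddle point. How high is it, and counted from where? And what becomes of the number when the level or the medium is changed? Before any energy, fix the convention: the level is ωB97M-V/def2-TZVP//B3LYP-D3(BJ)/def2-SVP in the gas phase and the energies are given in electronic energy, unless something else is named; a barrier is counted from the separated molecules.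

With that convention the calculation gives a 20.1 kcal/mol barrier in electronic energy above the separated molecules at ωB97M-V/def2-TZVP//B3LYP-D3(BJ)/def2-SVP in the gas phase.

Is that the one starting point you can choose? There is a second one, and for it the same saddle point shows a 23.6 kcal/mol barrier in electronic energy above the complex of the two partners at ωB97M-V/def2-TZVP//B3LYP-D3(BJ)/def2-SVP in the gas phase.

What about the geometry's own level? There counted from the complex of the two partners the barrier in electronic energy at B3LYP-D3(BJ)/def2-SVP in the gas phase is 6.6 kcal/mol higher than counted from the separated molecules. One caution: in a basis of this size each partner borrows the other's basis functions once the two are close, which lowers the complex and the transition state by a few kcal/mol against the separated molecules (basis-set superposition).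

Next, hold the geometries fixed and change only the level. What does each one say? Side by side, keeping the structures of the saddle point and of the minima on both sides as B3LYP-D3(BJ)/def2-SVP gave them, the barrier in electronic energy above the separated molecules in the gas phase is 13.8 kcal/mol at B3LYP-D3(BJ)/def2-SVP, 12.1 kcal/mol at B3LYP-D3(BJ)/6-31G(d), 16.6 kcal/mol at PBE0-D3(BJ)/def2-TZVP, 18.1 kcal/mol at ωB97X-D/def2-SVP and 20.1 kcal/mol at ωB97M-V/def2-TZVP.

You can also view these as shifts against the level of the geometries. For the other basis with the same functional, going from B3LYP-D3(BJ)/def2-SVP to B3LYP-D3(BJ)/6-31G(d)//B3LYP-D3(BJ)/def2-SVP, in electronic energy in the gas phase, lowers the barrier, counted from the separated molecules, by 1.6 kcal/mol. For the second functional, going from B3LYP-D3(BJ)/def2-SVP to PBE0-D3(BJ)/def2-TZVP//B3LYP-D3(BJ)/def2-SVP, in electronic energy in the gas phase, raises the barrier, counted from the separated molecules, by 2.9 kcal/mol. For the third, going from B3LYP-D3(BJ)/def2-SVP to ωB97X-D/def2-SVP//B3LYP-D3(BJ)/def2-SVP, in electronic energy in the gas phase, raises the barrier, counted from the separated molecules, by 4.4 kcal/mol.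

Last, the medium. What does a continuum around the molecules do to the count? Take acetonitrile to begin with: going from the gas phase to a conductor-like polarizable continuum model of acetonitrile at B3LYP-D3(BJ)/def2-SVP, in electronic energy, raises the barrier, counted from the separated molecules, by 2.9 kcal/mol. With the other model of the same solvent, going from the gas phase to the SMD (solvation model based on density) continuum model of acetonitrile at B3LYP-D3(BJ)/def2-SVP, in electronic energy, raises the barrier, counted from the separated molecules, by 1.3 kcal/mol. Then toluene: going from the gas phase to a conductor-like polarizable continuum model of toluene at B3LYP-D3(BJ)/def2-SVP, in electronic energy, raises the barrier, counted from the separated molecules, by 1.6 kcal/mol. And finally, going from the gas phase to the SMD (solvation model based on density) continuum model of toluene at B3LYP-D3(BJ)/def2-SVP, in electronic energy, moves the barrier, counted from the separated molecules, by 0.9 kcal/mol, which counts as about the same.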